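On the alkyne `Fc1c(F)c(F)c([C:9]#[CH:8])c(F)c1F`, C9 carries a benzene ring with five fluorines, and C8 carries a single hydrogen. Two of those fluorines stand on the ring carbons on either side of the carbon that holds C9, two on the next pair round the ring, and one on the carbon opposite. In the other partner, `[CH:2]#[N+:7][CH2-:3]`, N7 stands in the middle of a chain of three atoms and has the formal positive charge. C2 at one end of that chain bears one hydrogen and a triple bond to N7. C3 at the other end is a methylene end, joined to N7 by a single bond, and has the formal negative charge. Neither end of the chain carries any group beyond hydrogen. The whole step as drawn is `[CH:2]#[N+:7][CH2-:3].Fc1c(F)c(F)c([C:9]#[CH:8])c(F)c1F>>Fc1c(F)c(F)c([C:9]2=[CH:8][CH2:3][N:7]=[CH:2]2)c(F)c1F`. As drawn, from left to right, this step is a 1,3-dipolar cycloaddition of a nitrile ylide to an alkyne. Two bonds form, and each joins one end of the chain to one alkyne carbon. C2-C9 forms between the chain carbon with one hydrogen and the alkyne carbon that holds the fluorinated ring. C3-C8 forms between the methylene end and the alkyne carbon with the hydrogen. No bond breaks as drawn. C9-C8 is drawn triple in the alkyne and double in the product. What is new in the product `Fc1c(F)c(F)c([C:9]2=[CH:8][CH2:3][N:7]=[CH:2]2)c(F)c1F` is a five-membered ring of C2, C9, C8, C3 and N7, with no formal charge on any atom. In that ring C9 bears the fluorinated ring, C3 bears two hydrogens, and C2 bears one hydrogen and a double bond to N7. Geometries from B3LYP-D3(BJ)/def2-SVP; on them electronic energies in the gas phase, barriers from the separated molecules. The barrier of this step: 4.2 kcal/mol at B3LYP-D3(BJ)/def2-SVP; 6.7 kcal/mol at ωB97M-V/def2-TZVP; the move, +2.5 kcal/mol. Of its class 50 steps are computed alike: for them that move has a median of +2.9 kcal/mol, and eight of ten lie between +2.4 kcal/mol and +4.6 kcal/mol: this step lies inside that span. A next step of this class computed alike: its barrier at B3LYP-D3(BJ)/def2-SVP plus the class's median, give or take 1.7 kcal/mol, is what to expect at ωB97M-V/def2-TZVP: it held in eight of ten or more of these steps. On this step itself 4.2 kcal/mol with the median added gives 7.1 kcal/mol, 0.4 kcal/mol from the 6.7 kcal/mol at ωB97M-V/def2-TZVP: within that allowance; taken as it is, the barrier at B3LYP-D3(BJ)/def2-SVP misses that at ωB97M-V/def2-TZVP by 2.5 kcal/mol; this step is itself among the 50 steps counted.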